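`C=C/[CH:9]=[C:1](CC)\[CH:3]=[CH:7]/[CH3:6]>>C=C[CH2:9]/[C:1](CC)=[CH:3]\[CH:7]=[CH2:6]`

`C=C/[CH:9]=[C:1](c1ccccc1)\[CH:3]=[CH:7]/[CH3:6]>>C=C[CH2:9]/[C:1](c1ccccc1)=[CH:3]\[CH:7]=[CH2:6]`

The two reactions shown share their class: either one, taken from left to right as drawn, is a [1,5]-sigmatropic hydrogen shift.

Both reactions have one unbranched chain of seven carbon atoms, and C6, C7, C3, C1 and C9 stand in that sequence along it. On the left-hand side of each, C6 is a methyl carbon bearing H6, and the chain carries three double bonds, among them C7-C3 and C1-C9. On the right-hand side of each, C9 is a methylene carbon bearing the former H6, and C6 is a methylene end. The H6-C9 bond is new on that side, and the H6-C6 bond is gone. C6-C7 and C3-C1 are drawn double there, where the left-hand side has them single, and C7-C3 and C1-C9 are drawn single. The one group that changes is the substituent on C1: an ethyl group in the ethyl member, joined through its methylene carbon, and a phenyl ring in the phenyl member, joined through a ring carbon. On both sides the group stands on C1, itself an atom whose bonds change. That places it next to C9, the atom carrying H6 on the right-hand side, and three bonds from C6, the atom carrying H6 on the left-hand side.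

Neither the kind of energy nor the medium changes: each number is an electronic reaction energy in the gas phase; right-hand side less left-hand side, taken between the reactant and the product, each at its lowest located minimum: that is either member's reaction energy; at neither level is a structure relaxed again: reactants and products stand as optimised at B3LYP-D3(BJ)/def2-SVP; a difference of 1.0 kcal/mol or less is too close to call; above that, the lower reaction energy is the more negative or less positive one.

At B3LYP-D3(BJ)/def2-SVP, 4.3 kcal/mol is computed as the reaction energy of the ethyl member, 5.7 kcal/mol as that of the phenyl member: a difference of 1.4 kcal/mol, and the ethyl member lies lower.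

The ethyl member's reaction energy at B3LYP-D3(BJ)/def2-TZVP amounts to 3.9 kcal/mol, the phenyl member's to 5.2 kcal/mol: the ethyl member is lower in reaction energy by 1.3 kcal/mol.

Subtracting the ethyl member's reaction energy from the phenyl member's gives the energy of a formal exchange: the phenyl member's reaction forwards, the ethyl member's backwards.

As the level changes, the ethyl member's reaction energy shifts by -0.4 kcal/mol, the phenyl member's by -0.5 kcal/mol; the difference was +1.4 kcal/mol and becomes +1.3 kcal/mol: a change of 0.1 kcal/mol.

For 146 pairs from 105 reactions of the class, a pair's difference changes by a median of 0.3 kcal/mol, against 0.4 kcal/mol for a reaction energy alone, both as sizes; in eight pairs out of ten the change is 0.6 kcal/mol or less; for the 81 pairs that can be ranked at B3LYP-D3(BJ)/def2-SVP, the ranking at B3LYP-D3(BJ)/def2-TZVP is the same in 66, reversed in none and too close to call in 15; this pair is part of that count.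

For a pair of the class that was not counted, no correction is applied: the difference at B3LYP-D3(BJ)/def2-SVP is taken over at B3LYP-D3(BJ)/def2-TZVP, and eight times out of ten that misses by 0.6 kcal/mol or less; in 66 of the 81 ranked pairs the lower member stays the same; for a single reaction energy the median shift is 0.4 kcal/mol, above the difference's 0.3 kcal/mol yet under two times that; the counts compare one setting with the other and give no verdict on either level.

For this pair the rule is off by 0.1 kcal/mol, a miss within the 0.6 kcal/mol that covers eight pairs in ten; and the ethyl member keeps the lower reaction energy from B3LYP-D3(BJ)/def2-SVP to B3LYP-D3(BJ)/def2-TZVP.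

How often such an estimate holds was counted on some computed cases of the class; for further cases it may hold less often.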